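`C[S:7][O:6][C:5](C)(C)[C:1]#[C:4]c1cccnc1`

C4-S7 has to form and C5-O6 has to break in `C[S:7][O:6][C:5](C)(C)[C:1]#[C:4]c1cccnc1>>C[S@:7](=[O:6])[C:4](c1cccnc1)=[C:1]=[C:5](C)C`. The step drawn here, read from left to right, is a [2,3]-sigmatropic rearrangement of a propargylic sulfenate to an allenyl sulfoxide. The reactant is a sulfenate: S7 carries one methyl group and is singly bonded to O6, and O6 is bonded to C5. C5 is a tertiary carbon with two methyl groups, O6 and C1 on it. C1 and C4 share the triple bond, and C4 bears a pyridine ring, attached through the ring carbon next but one to the nitrogen. At the saddle point the reacting atoms form a ring of five atoms. In the product the new C4-S7 bond puts sulfur on the carbon that holds the pyridine ring. S7 now bears its methyl group, C4 and O6, and O6-S7 rises to a double bond; the drawing gives S7 a defined configuration. C1-C5 rises to a double bond and C4-C1 drops to a double bond, leaving C1 as the central carbon of an allene. C5 has lost its oxygen and bears two methyl groups at that allene's end. The geometries come from B3LYP-D3(BJ)/def2-SVP; the barriers, electronic energies in the gas phase, count from the reactant at its lowest located minimum. This step's barrier is 23.4 kcal/mol at M06-2X/def2-TZVP and 21.5 kcal/mol at ωB97M-V/def2-TZVP: it moves by -1.9 kcal/mol. The 138 steps of its class computed alike show -1.9 kcal/mol in the median for that change, eight of ten between -2.5 kcal/mol and -1.2 kcal/mol: this step lies inside that span. To estimate the barrier at ωB97M-V/def2-TZVP of a next step computed alike, take its barrier at M06-2X/def2-TZVP, add the median of the class and keep 0.7 kcal/mol as allowance; eight of ten or more of the counted steps lay inside. If nothing is added, this step's barrier at M06-2X/def2-TZVP is 1.9 kcal/mol off the one at ωB97M-V/def2-TZVP; the median puts the sum at 21.5 kcal/mol, a distance of 0.0 kcal/mol: within the allowance. The 138 steps counted include this step.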